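`[CH:3]#[N+:9][NH-:6].CCOC(=O)/[CH:2]=[CH:7]/C`

Which bonds change when this nitrile imine meets this unsaturated ester, and how high is the barrier?

The ring of atoms in which the bonds change has five members at the saddle point of this reaction, C3, N9, N6, C2 and C7: `[CH:3]#[N+:9][NH-:6].CCOC(=O)/[CH:2]=[CH:7]/C>>CCOC(=O)[C@@H:2]1[NH:6][N:9]=[CH:3][C@H:7]1C`. The step drawn here, read from left to right, is a 1,3-dipolar cycloaddition of a nitrile imine to an alkene.

The nitrile imine is a chain of three heavy atoms. C3 carries one hydrogen and is triply bonded to N9. N9 carries the formal positive charge, and a single bond joins it to N6, which carries one hydrogen and the formal negative charge. Beyond those two hydrogens, the chain bears no substituent.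

The other molecule is an ethyl ester with a carbon-carbon double bond between C2 and C7. C2 bears the ester group and one hydrogen. C7 bears a methyl group and one hydrogen. As drawn, the ester group and the methyl group stand trans across the double bond.

The two ends of the chain, C3 and N6, are the atoms that bond to the two alkene carbons. C3-C7 forms, and N6-C2 forms in the same step. C7-C2 drops to a single bond. C3-N9 is triple as drawn on the left and double as drawn on the right.

The product is a new ring of five atoms, closed by those two new bonds, with no formal charge left on N9 or N6. C3 now bears C7, N9 and its hydrogen. C2 still bears the ester group and C7 the methyl group, and each of these two carbons is a stereocentre as drawn.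

B3LYP-D3(BJ)/def2-SVP, gas phase, for energies, geometries and harmonic frequencies alike; in this class two molecules meet at the saddle point, and both barriers count from the separated molecules. Vibrations keep half a quantum each even at absolute zero: the zero-point energy; its change on the way to the saddle point goes into the barrier. A correction of +1.4 kcal/mol leads from 2.3 kcal/mol in electronic energy to 3.7 kcal/mol with zero-point energy. Four in five of 176 counted reactions of the class show a correction from +0.8 kcal/mol to +1.6 kcal/mol, median +1.4 kcal/mol. Adding 1.4 kcal/mol to the electronic barrier of each of these reactions gave the one with zero-point energy to within 0.6 kcal/mol in at least four cases in five: the margin to keep. Here: 3.7 kcal/mol by the sum, 3.7 kcal/mol by the calculation: 0.0 kcal/mol apart, inside the margin.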